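The bonds to be made and broken are read from the reaction as drawn: `N#C[C:8]1=[C:4](C#N)[C@:2]2(c3cccc(F)c3)[CH:11]=[CH:1][C@H:3]1[CH2:10][CH2:7]2>>N#C[c:8]1[c:4](C#N)[c:2](-c2cccc(F)c2)[cH:11][cH:1][cH:3]1.[CH2:10]=[CH2:7]`.

As drawn, from left to right, this step is a retro-Diels-Alder loss of an alkene from a bicyclooctadiene to an arene.

What is the reactant? Its skeleton holds eight carbons, and C2 and C3 are its two bridgeheads. Three bridges of two carbons join them. One runs through C4 and C8, which share a double bond, with C2 bonded to C4 and C3 bonded to C8. One runs through C11 and C1, which also share a double bond, with C2 bonded to C11 and C3 bonded to C1. The third runs through C7 and C10, two methylene carbons joined by a single bond, with C2 bonded to C7 and C3 bonded to C10.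

What do the reacting atoms bear? C2 carries a phenyl ring with fluorine meta to the point of attachment, and C3 carries a hydrogen. C4 and C8 each carry a cyano group, and C1 and C11 each carry a hydrogen.

Which bonds are lost? Two bonds break: C2-C7 and C3-C10. They are the two links between the saturated bridge and the bridgeheads. All the other changes fall on bonds already present in the reactant.

What becomes of those bonds? C10-C7 rises to a double bond, and the two methylene carbons leave as ethene. Around the ring of C2, C4, C8, C3, C1 and C11, the single bonds C2-C4, C2-C11, C8-C3 and C3-C1 gain double-bond character, while C4-C8 and C1-C11 give up double-bond character.

What is new in the other product? Those six carbons now form a benzene ring. C2, C4 and C8 stand in a row on it, with the fluorophenyl group on C2 and a cyano group on each of the other two, and C3, C1 and C11 each bear a hydrogen.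

Both barriers count from the reactant at its lowest located minimum, at B3LYP-D3(BJ)/def2-SVP in the gas phase, with geometries and harmonic frequencies of that level; in this class one molecule passes through the saddle point.

Zero-point energy is what a molecule's vibrations keep at absolute zero; a barrier takes in its change from starting point to saddle point.

28.4 kcal/mol in electronic energy, 25.8 kcal/mol with zero-point energy: a correction of -2.6 kcal/mol.

113 reactions of the class are counted: their median correction is -2.7 kcal/mol, and four of five run from -3.0 kcal/mol to -2.5 kcal/mol.

Taking 2.7 kcal/mol off the electronic barrier of each of these reactions gave the one with zero-point energy to within 0.3 kcal/mol in at least four cases in five: the margin to keep.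

What the median correction gives here, 25.7 kcal/mol, misses the computed 25.8 kcal/mol by 0.1 kcal/mol: inside the margin.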